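The ring in which the bonds change closes over six reacting atoms at the saddle point of `C[CH:7]([NH2:8])[CH2:2][C:3]1(C)O[CH:1]1O>>C[C:3](O[CH2:1]O)=[CH2:2].[H]/[N:8]=[CH:7]\C`. Read around that ring, the atoms are H8, C1, C3, C2, C7 and N8. The reactant carries a three-membered ring of C1, C3 and an oxygen atom. C1 bears a hydroxyl group and C3 a methyl group. C3 is joined through the methylene carbon C2 to C7, which bears a methyl group and the amino nitrogen N8.

Setting the two sides of the reaction against each other, one bond forms and three break. C1-H8 forms, while N8-H8 breaks. C7-C2 breaks, and the molecule parts into two products. C3-C1 breaks, and the three-membered ring opens. C7-N8 rises to a double bond, and C3-C2 rises to a double bond. One product keeps the oxygen link between C3 and C1; the other holds C7 and N8.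

The saddle point and the minima on both sides were optimised at B3LYP-D3(BJ)/def2-SVP in gas phase; M06-2X/def2-TZVP and ωB97M-V/def2-TZVP are single points on those geometries. This discussion concerns one saddle point and its two minima, and which level is right stands outside it. Two questions are open. What does each single-point level do to the barrier? And how high is the barrier at each level? What follows is electronic energy at B3LYP-D3(BJ)/def2-SVP in the gas phase wherever nothing else is named, with each barrier counted from the minimum at the reactant end of the path.

Begin with the shifts. In electronic energy in the gas phase, the change from B3LYP-D3(BJ)/def2-SVP to M06-2X/def2-TZVP//B3LYP-D3(BJ)/def2-SVP raises the barrier, counted from the minimum at the reactant end of the path, by 9.3 kcal/mol. For the remaining single-point level, in electronic energy in the gas phase, the change from B3LYP-D3(BJ)/def2-SVP to ωB97M-V/def2-TZVP//B3LYP-D3(BJ)/def2-SVP raises the barrier, counted from the minimum at the reactant end of the path, by 10.4 kcal/mol.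

Now the barriers themselves. On the geometries optimised at B3LYP-D3(BJ)/def2-SVP, the saddle point's and those of the minima on both sides, the barrier in electronic energy above the minimum at the reactant end of the path in the gas phase comes to 67.9 kcal/mol at B3LYP-D3(BJ)/def2-SVP, 77.2 kcal/mol at M06-2X/def2-TZVP and 78.4 kcal/mol at ωB97M-V/def2-TZVP.

The two ends of the path stand apart in energy as well, and the same three levels apply. What lies between the two minima? The geometry's own level has a reaction energy in electronic energy between the minima at the two ends of the path at B3LYP-D3(BJ)/def2-SVP in the gas phase that comes to 8.3 kcal/mol. The first of the single points has a reaction energy in electronic energy between the minima at the two ends of the path at M06-2X/def2-TZVP//B3LYP-D3(BJ)/def2-SVP in the gas phase that comes to 11.7 kcal/mol. The remaining one has a reaction energy in electronic energy between the minima at the two ends of the path at ωB97M-V/def2-TZVP//B3LYP-D3(BJ)/def2-SVP in the gas phase that comes to 12.0 kcal/mol.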